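`FC(F)(F)[C:6]#[N+:4][O-:5].CCN(C)[C:7]#[N:2]>>CCN(C)[c:7]1[o:5][n:4][c:6](C(F)(F)F)[n:2]1`

`C=C[C:6]#[N+:4][O-:5].CCN(C)[C:7]#[N:2]>>C=C[c:6]1[n:4][o:5][c:7](N(C)CC)[n:2]1`

The two reactions drawn here belong to one class: read from left to right, each is a 1,3-dipolar cycloaddition of a nitrile oxide to a cyano group.

Single change between the two: the group on C6 is a trifluoromethyl group in the trifluoromethyl member and a vinyl group in the vinyl member. Everything else in the drawings is alike. Each nitrile oxide is a chain of three atoms: C6 triple-bonded to N4, and N4 single-bonded to O5, with a formal plus on N4 and a formal minus on O5. The partner is one molecule in both members: a cyano group, C7 triple-bonded to N2, with C7 attached to an amine nitrogen that also carries a methyl group and an ethyl group. Two bonds form, C6-N2 and O5-C7, each joining an end of the nitrile oxide to an end of the cyano group. Nothing breaks as drawn. C6-N4 and N2-C7 are drawn triple in the reactants and are ring bonds in the products. The changed group stands directly on C6, an atom that gains a bond. Each product is a neutral five-membered ring running O5, N4, C6, N2, C7 and back to O5: two carbons, two nitrogens, one oxygen. The amine nitrogen stays on C7.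

A gap is called only where it is larger than 1.0 kcal/mol; the numbers compared are electronic energies at B3LYP-D3(BJ)/def2-SVP; both media use one set of geometries, optimised in the gas phase; for either member a barrier is the height above the separated molecules.

In the gas phase, the trifluoromethyl member has a barrier of 6.7 kcal/mol and the vinyl member one of 6.0 kcal/mol, a gap of 0.7 kcal/mol: too close to call.

The barriers in a conductor-like polarizable continuum model of acetonitrile are 10.3 kcal/mol for the trifluoromethyl member and 11.5 kcal/mol for the vinyl member; the gap is 1.2 kcal/mol, and the lower barrier is the trifluoromethyl member's.

From the gas phase to the conductor-like model of acetonitrile the trifluoromethyl member's barrier moves by +3.6 kcal/mol and the vinyl member's by +5.5 kcal/mol; the gap between the two, counted as the vinyl member's barrier less the trifluoromethyl member's, changes from -0.7 kcal/mol to +1.2 kcal/mol, by 1.9 kcal/mol.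

Among 60 counted pairs that 45 reactions of the class form, a barrier's move has a median size of 4.0 kcal/mol, a gap's move one of 0.2 kcal/mol, and eight of ten gaps move by no more than 0.7 kcal/mol; among the 44 pairs with a called gap in the gas phase the order is the same in the conductor-like model of acetonitrile for 38, the other way round for none and too close to call for 6; this pair is one of those counted.

Turning to a further pair of the class, carry the gap over from the gas phase to the conductor-like model of acetonitrile unchanged and allow 0.7 kcal/mol, which covers eight cases of ten; a single barrier is another matter: its median move, 4.0 kcal/mol, is at least twice the gap's, 0.2 kcal/mol; what is counted is what the change of medium does to a pair's gap, not the error of the continuum model.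

Worked on this pair: a move of 1.9 kcal/mol, beyond the allowance of 0.7 kcal/mol; in the gas phase the two are too close to call; in the conductor-like model of acetonitrile the trifluoromethyl member has the lower barrier.

How often such an estimate holds was counted on some computed cases of the class; for further cases it may hold less often.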